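`C[N+:2](C)([C@@H:1](C1OCCO1)[CH:3]=[CH2:6])[O-:7]`

Bonds to track: C6-O7 has to be made and C1-N2 has to be broken in `C[N+:2](C)([C@@H:1](C1OCCO1)[CH:3]=[CH2:6])[O-:7]>>C[N:2](C)[O:7][CH2:6]/[CH:3]=[CH:1]\C1OCCO1`. The step drawn here, read from left to right, is a [2,3]-Meisenheimer rearrangement of an allylic amine oxide. The reactant is a neutral molecule with two formal charges, plus on N2 and minus on O7, and O7 has N2 as its one neighbour. Besides O7, N2 carries two methyl groups and C1. C1 is a stereocentre with four different substituents: one hydrogen, N2, C3 and a dioxolane ring, a five-membered cyclic acetal attached through the carbon between its two oxygens. C3 bears one hydrogen and is double-bonded to C6, a methylene end. Read along the chain, the atoms run O7, N2, C1, C3, C6, and the oxygen and the methylene end are the two termini of that five-atom stretch. In the product O7 links N2 to C6, and both N2 and O7 are formally neutral. C3-C1 rises to a double bond, drawn cis, and C6-C3 drops to a single bond. C1 is now an alkene carbon, no longer a stereocentre, bearing one hydrogen and the acetal ring. In the steps of this class one molecule passes through the saddle point; either barrier is a height above the reactant at its lowest located minimum; energies, harmonic frequencies and geometries are from B3LYP-D3(BJ)/def2-SVP, the gas ideal, 1 atm, 298.15 K. A free energy of activation holds more than the electronic barrier: the changes in zero-point energy and thermal enthalpy, and the entropy change times minus the temperature. -1.4 kcal/mol: that is the correction of this step, whose barrier is 15.0 kcal/mol in electronic energy and 13.6 kcal/mol in free energy. 91 of this class's steps give a median correction of -1.2 kcal/mol; their middle four fifths span -2.1 kcal/mol to -0.3 kcal/mol; the step told here lies inside that range. To estimate a further step of this class, take 1.2 kcal/mol off its electronic barrier and expect to be within 0.9 kcal/mol, as for at least four in five counted steps. Tried on this step: 15.0 kcal/mol with 1.2 kcal/mol taken off comes to 13.8 kcal/mol; the calculation gives 13.6 kcal/mol: 0.2 kcal/mol off, inside the margin. With the geometries unchanged, a better level, ωB97M-V/def2-TZVP, gives this step an electronic barrier of 25.7 kcal/mol.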